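The ring of atoms in which the bonds change belongs to this reaction: `CO/[CH:9]=[CH:5]/[CH:6]=[O:7].c1ccc(S[CH:2]=[CH2:3])cc1>>CO[C@@H:9]1[CH:5]=[CH:6][O:7][C@@H:2](Sc2ccccc2)[CH2:3]1`. At the saddle point the reacting atoms C9, C5, C6, O7, C2 and C3 form a ring of six atoms, and this transition state is exo. As drawn, from left to right, this step is a hetero-Diels-Alder reaction of a heterodiene with an alkene.

Which bonds change between the two sides as drawn? Two bonds form: C9-C3 and O7-C2. C5-C6 rises to a double bond. C9-C5 drops to a single bond, C6-O7 drops to a single bond, and C3-C2 drops to a single bond.

Where do the structures come from? The saddle point and the minima on both sides were optimised at B3LYP-D3(BJ)/def2-SVP in the gas phase, and every other level here is a single point on those structures.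

How high is the barrier at the level of the optimisation, and what is the reaction energy? Energies are given in electronic energy at B3LYP-D3(BJ)/def2-SVP in the gas phase and a barrier is counted from the separated molecules, unless something else is named. The calculation finds a barrier that comes to 16.7 kcal/mol above the separated molecules, in electronic energy at B3LYP-D3(BJ)/def2-SVP in the gas phase. For the two sides of the step it has a reaction energy of -23.0 kcal/mol between the separate, relaxed molecules of the two sides, in electronic energy at B3LYP-D3(BJ)/def2-SVP in the gas phase.

What does B3LYP/6-31G(d) give on these structures? Here the step has a barrier that comes to 24.8 kcal/mol above the separated molecules, in electronic energy at B3LYP/6-31G(d)//B3LYP-D3(BJ)/def2-SVP in the gas phase. Its two sides stand at a reaction energy of -14.9 kcal/mol between the separate, relaxed molecules of the two sides, in electronic energy at B3LYP/6-31G(d)//B3LYP-D3(BJ)/def2-SVP in the gas phase. Set against B3LYP-D3(BJ)/def2-SVP, B3LYP/6-31G(d)//B3LYP-D3(BJ)/def2-SVP raises the barrier, counted from the separated molecules, by 8.1 kcal/mol; both barriers are in electronic energy in the gas phase.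

What happens with one functional and two basis sets, in M06-2X/6-311+G(d,p) and M06-2X/def2-TZVP? The step now shows a barrier that comes to 22.9 kcal/mol above the separated molecules, in electronic energy at M06-2X/6-311+G(d,p)//B3LYP-D3(BJ)/def2-SVP in the gas phase. The two sides come out with a reaction energy of -24.9 kcal/mol between the separate, relaxed molecules of the two sides, in electronic energy at M06-2X/6-311+G(d,p)//B3LYP-D3(BJ)/def2-SVP in the gas phase. Set against B3LYP-D3(BJ)/def2-SVP, M06-2X/6-311+G(d,p)//B3LYP-D3(BJ)/def2-SVP raises the barrier, counted from the separated molecules, by 6.2 kcal/mol; both barriers are in electronic energy in the gas phase. With the other basis set, the step shows a barrier that comes to 24.6 kcal/mol above the separated molecules, in electronic energy at M06-2X/def2-TZVP//B3LYP-D3(BJ)/def2-SVP in the gas phase. Its two sides come out with a reaction energy of -23.0 kcal/mol between the separate, relaxed molecules of the two sides, in electronic energy at M06-2X/def2-TZVP//B3LYP-D3(BJ)/def2-SVP in the gas phase. Set against B3LYP-D3(BJ)/def2-SVP, M06-2X/def2-TZVP//B3LYP-D3(BJ)/def2-SVP raises the barrier, counted from the separated molecules, by 7.9 kcal/mol; both barriers are in electronic energy in the gas phase.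

What is the answer from PBE0-D3(BJ)/def2-TZVP? On the same structures the step has a barrier that comes to 19.0 kcal/mol above the separated molecules, in electronic energy at PBE0-D3(BJ)/def2-TZVP//B3LYP-D3(BJ)/def2-SVP in the gas phase. Between its two sides lies a reaction energy of -24.5 kcal/mol between the separate, relaxed molecules of the two sides, in electronic energy at PBE0-D3(BJ)/def2-TZVP//B3LYP-D3(BJ)/def2-SVP in the gas phase. Set against B3LYP-D3(BJ)/def2-SVP, PBE0-D3(BJ)/def2-TZVP//B3LYP-D3(BJ)/def2-SVP raises the barrier, counted from the separated molecules, by 2.3 kcal/mol; both barriers are in electronic energy in the gas phase.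

And what does ωB97X-D/def2-TZVP give for this saddle point? The step has a barrier that comes to 25.7 kcal/mol above the separated molecules, in electronic energy at ωB97X-D/def2-TZVP//B3LYP-D3(BJ)/def2-SVP in the gas phase. Between its two sides lies a reaction energy of -20.2 kcal/mol between the separate, relaxed molecules of the two sides, in electronic energy at ωB97X-D/def2-TZVP//B3LYP-D3(BJ)/def2-SVP in the gas phase. Set against B3LYP-D3(BJ)/def2-SVP, ωB97X-D/def2-TZVP//B3LYP-D3(BJ)/def2-SVP raises the barrier, counted from the separated molecules, by 9.0 kcal/mol; both barriers are in electronic energy in the gas phase.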